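`C[Si](C)(C)[C@H:2]1[C:1](=O)[CH:3]=[C:4]1c1ncco1>>C[Si](C)(C)/[CH:2]=[C:4](\c1ncco1)[CH:3]=[C:1]=O`

`C[Si](C)(C)[C@@H:2]1[C:1](=O)[CH:3]=[C:4]1C(F)F>>C[Si](C)(C)/[CH:2]=[C:4](\C(F)F)[CH:3]=[C:1]=O`

The two reactions drawn here belong to one class: read from left to right, each is an electrocyclic ring opening of a cyclobutenone to a vinylketene.

Same in both, the oxazol-2-yl member and the difluoromethyl member: the ring skeleton and everything that happens to it. Each reactant is a four-membered ring ketone with one double bond in the ring. Going round the ring: C1 carries the carbonyl oxygen, C3 is a carbon with one hydrogen, double-bonded to C4, and C2 carries one hydrogen and the trimethylsilyl group and closes back onto C1. One bond breaks, C1-C2, and that opens the ring. No bond forms. C1-C3 rises to a double bond. C3-C4 drops to a single bond. C4-C2 rises to a double bond. The oxygen stays on C1, the trimethylsilyl group on C2.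

The one change is the group on C4. The oxazol-2-yl member has an oxazole ring there, attached through its carbon between oxygen and nitrogen. The difluoromethyl member has a carbon with two fluorines and one hydrogen. Either way the group sits directly on C4, a reacting atom, bonded to C2 and C3 and no end of the broken bond.

Each product is an open chain: a ketene unit of oxygen, C1 and C3, joined to C4, which keeps the group and is double-bonded to C2, the silyl-bearing end.

One set of geometries, from B3LYP-D3(BJ)/def2-SVP, serves both levels; the numbers compared are electronic energies in the gas phase; either member's barrier starts from the reactant at its lowest located minimum; at 1.0 kcal/mol or less a gap counts as too close to call. For the oxazol-2-yl member the barrier at M06-2X/def2-TZVP is 27.2 kcal/mol, for the difluoromethyl member it is 28.4 kcal/mol; between the two lies a gap of 1.2 kcal/mol, the oxazol-2-yl member being the lower. The oxazol-2-yl member's barrier stands at 27.9 kcal/mol and the difluoromethyl member's at 29.3 kcal/mol at ωB97M-V/def2-TZVP: the two lie 1.4 kcal/mol apart, and the oxazol-2-yl member has the lower barrier. Between M06-2X/def2-TZVP and ωB97M-V/def2-TZVP the two barriers move by +0.7 kcal/mol (the oxazol-2-yl member) and +0.9 kcal/mol (the difluoromethyl member); the gap between the two, counted as the difluoromethyl member's barrier less the oxazol-2-yl member's, changes from +1.2 kcal/mol to +1.4 kcal/mol, by 0.2 kcal/mol. Across 350 counted pairs of 307 reactions in this class, barriers move by 0.8 kcal/mol in the median, gaps by 0.2 kcal/mol, each taken without its sign; in eight of ten pairs the gap moves by 0.4 kcal/mol at most; the order that is called at M06-2X/def2-TZVP, in 223 pairs, stands at ωB97M-V/def2-TZVP in 205, is turned round in none and is too close to call in 18; the count holds this pair too. When a further pair of the class is taken up, the estimate of the gap at ωB97M-V/def2-TZVP is the gap at M06-2X/def2-TZVP, to within 0.4 kcal/mol in eight cases of ten; a single barrier is another matter: its median move, 0.8 kcal/mol, is at least twice the gap's, 0.2 kcal/mol; what is counted is how the change of level carries through a pair, not the error of either level. For this pair the gap's move is 0.2 kcal/mol: within the 0.4 kcal/mol of eight in ten; and the order stands: the lower barrier is the oxazol-2-yl member's at M06-2X/def2-TZVP and at ωB97M-V/def2-TZVP.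

How often such an estimate holds was counted on some computed cases of the class; for further cases it may hold less often.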